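I start with what is drawn. The reactant is `N/N=C(\N)CC(=O)O`. With labels it is `N/[N:4]=[C:8](\N)C[C:2](=O)[OH:7]`. C2 is the carbon of the acid group. It carries a carbonyl oxygen and the hydroxyl oxygen O7. One methylene group links C2 to C8. C8 bears an amino group and is doubly bonded to N4. N4 carries a further amino group.

Now the product, `N[N:4]([OH:7])[C:8]1(N)C[C:2]1=O`. A new bond C2-C8 forms. With the methylene carbon between them, a ring of three carbons closes. C2 keeps its carbonyl oxygen. A new bond O7-N4 forms, and the hydroxyl group then sits on nitrogen. C2-O7 breaks. C8-N4 drops to a single bond. The reacting atoms C2, O7, N4 and C8 make a ring of four atoms at the transition state.

What would one expect from the structures alone? The forecaster reasoned that the open chain is comfortable and that the small-ring ketone is electronically poorer. It reasoned that a bond of the acid group must be given up with no strong driving force, and that a ring of four reacting atoms should give poor overlap. The barrier was therefore expected to be very high. On the sequence, the forecaster thought that C8 would be the electron-rich partner and C2 the electrophilic one. The carbon-carbon closure should therefore come first, and the carbon-oxygen bond of the acid was expected to let go afterwards. The forecaster pictured a transition state that would look like the product. It expected no plateau on the way, only a single stage.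

I fix my conventions and then walk the path. For the energies, barriers are counted from the minimum at the reactant end of the path; unless something else is named they are given in electronic energy, in the gas phase, at B3LYP-D3(BJ)/def2-SVP. For the bonds, bond orders are Wiberg bond orders in the IAO basis and charges are IAO charges.

I look at the start of the stretch, at the three distances around C2 and N4. The calculation gives this much: 4% into the stretch of the path in which the bonds change, the electronic energy at B3LYP-D3(BJ)/def2-SVP in the gas phase stands at 51.3 kcal/mol above the minimum at the reactant end of the path; C2-C8 is 2.08 Å long (bond order 0.09), O7-N4 is 2.31 Å long (0.01), C2-O7 is 1.41 Å long (0.98).

Next question: how high is the top? The calculation puts there a barrier of 116.4 kcal/mol in electronic energy above the minimum at the reactant end of the path at B3LYP-D3(BJ)/def2-SVP in the gas phase. Beside it stands a barrier of 119.4 kcal/mol in electronic energy above the minimum at the reactant end of the path at ωB97M-V/def2-TZVP//B3LYP-D3(BJ)/def2-SVP in the gas phase. On the height, the blind forecast of 72.0 kcal/mol for the barrier in electronic energy above the minimum at the reactant end of the path at B3LYP-D3(BJ)/def2-SVP in the gas phase came out 44.4 kcal/mol too low.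

Where on the stretch is that top? By the calculation, the transition state lies at 61% of the stretch of the path in which the bonds change. On the position, the blind forecast that the transition state would be late holds: judged by how far the bond changes have come, the transition state is late.

Now the sequence. I take the two new bonds. The calculation shows that along the path O7-N4 lags behind C2-C8. For the ring closure against the bond of the acid group, the blind forecast that C2-C8 would change before C2-O7 along the path stays open: the calculation does not settle it.

Is there a pause anywhere on the way? On the shape of the path, the forecast that the path would run in one stage holds: the path has a single stage.

I finish at the far end of the stretch, with the hydroxyl group at nitrogen and the three-membered ring in place. There the calculation shows that 100% into the stretch of the path in which the bonds change, the electronic energy at B3LYP-D3(BJ)/def2-SVP in the gas phase stands at 103.4 kcal/mol above the minimum at the reactant end of the path; C2-C8 is 1.49 Å long (bond order 0.89), O7-N4 is 1.53 Å long (0.86), C2-O7 is 2.26 Å long (0.08).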